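Let us put the two molecules on the board and read off what sits where. In `Clc1ccc([CH:4]=[N+:8]=[N-:9])cc1` the carbon C4 carries one hydrogen and the chlorophenyl ring, with the chlorine at the position opposite C4; C4 is double-bonded to N8, which bears the formal positive charge, and N8 is double-bonded to the terminal N9, which bears the negative one. In `CS[CH:6]=[CH2:2]` the carbon C6 holds the methylthio group, and C2 is a plain methylene end.

Now the product, `CS[C@H:6]1[C@@H:4](c2ccc(Cl)cc2)[N:8]=[N:9][CH2:2]1`. C4-C6 forms and N9-C2 forms, so the substituted carbon of one partner is joined to the substituted carbon of the other, and the aryl group and the sulfur group end up on neighbouring ring carbons. C4-N8 drops to a single bond and C6-C2 drops to a single bond. At the saddle point the reacting atoms C4, N8, N9, C2 and C6 form a ring of five atoms.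

What do we want to know? How high is the barrier for this step, and how does that number depend on the level we quote it at? Before any energy goes on the board we fix the convention: the level is B3LYP-D3(BJ)/def2-SVP in the gas phase and the energies are given in electronic energy, unless something else is named; a barrier is counted from the separated molecules.

For the climb at the geometry's own level we write down a 14.6 kcal/mol barrier in electronic energy above the separated molecules at B3LYP-D3(BJ)/def2-SVP in the gas phase. For the energy change across the step, our entry is a reaction energy of -27.8 kcal/mol in electronic energy between the separate, relaxed molecules of the two sides at B3LYP-D3(BJ)/def2-SVP in the gas phase.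

What do the single points on these structures say? We start with the closest relative by name, and there we have a 23.5 kcal/mol barrier in electronic energy above the separated molecules at B3LYP/6-31G(d)//B3LYP-D3(BJ)/def2-SVP in the gas phase. Against our starting entry, going from B3LYP-D3(BJ)/def2-SVP to B3LYP/6-31G(d)//B3LYP-D3(BJ)/def2-SVP, in electronic energy in the gas phase, raises the barrier, counted from the separated molecules, by 8.9 kcal/mol.

Next on the board comes an 18.3 kcal/mol barrier in electronic energy above the separated molecules at M06-2X/6-311+G(d,p)//B3LYP-D3(BJ)/def2-SVP in the gas phase. Here going from B3LYP-D3(BJ)/def2-SVP to M06-2X/6-311+G(d,p)//B3LYP-D3(BJ)/def2-SVP, in electronic energy in the gas phase, raises the barrier, counted from the separated molecules, by 3.8 kcal/mol.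

Then the two remaining levels, which share a basis set. One of them yields a 21.9 kcal/mol barrier in electronic energy above the separated molecules at ωB97X-D/def2-TZVP//B3LYP-D3(BJ)/def2-SVP in the gas phase, and going from B3LYP-D3(BJ)/def2-SVP to ωB97X-D/def2-TZVP//B3LYP-D3(BJ)/def2-SVP, in electronic energy in the gas phase, raises the barrier, counted from the separated molecules, by 7.4 kcal/mol. Its companion returns a 19.3 kcal/mol barrier in electronic energy above the separated molecules at ωB97M-V/def2-TZVP//B3LYP-D3(BJ)/def2-SVP in the gas phase. For this final entry, going from B3LYP-D3(BJ)/def2-SVP to ωB97M-V/def2-TZVP//B3LYP-D3(BJ)/def2-SVP, in electronic energy in the gas phase, raises the barrier, counted from the separated molecules, by 4.8 kcal/mol.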